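The bonds to be made, and any to be broken, are named by the labels of `C[N:4]=[N+:7]=[N-:9].C[C:1]#[C:5]c1cc(F)cc(F)c1>>C[n:4]1[n:7][n:9][c:5](-c2cc(F)cc(F)c2)[c:1]1C`. As drawn, from left to right, this step is a 1,3-dipolar cycloaddition of an azide to an alkyne. Two bonds have to form: N4-C1 joins the two atoms that carry methyl groups, and N9-C5 joins the terminal nitrogen of the azide to the alkyne carbon that carries the aryl group. The drawing marks no bond as broken outright.

The azide, `C[N:4]=[N+:7]=[N-:9]`, is methyl azide, a chain of three nitrogens. N4 carries the methyl group, N7 in the middle carries the formal positive charge, and N9 at the end carries the formal negative charge and no substituent. N4-N7 and N7-N9 are both drawn as double bonds. The alkyne, `C[C:1]#[C:5]c1cc(F)cc(F)c1`, has its triple bond between C1 and C5. C1 carries a methyl group. C5 carries a phenyl ring with two fluorine atoms, each meta to the ring carbon bound to C5.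

The product, `C[n:4]1[n:7][n:9][c:5](-c2cc(F)cc(F)c2)[c:1]1C`, holds a new five-membered ring of N4, N7, N9, C5 and C1, in which N4-N7, N7-N9 and C1-C5 are ring bonds. N4 and C1 each bear a methyl group, C5 bears the fluorinated phenyl ring, and the formal charges of the azide are gone.

On geometries from B3LYP-D3(BJ)/def2-SVP throughout: electronic energies in the gas phase, with barriers from the complex of the two partners. Between B3LYP/def2-SVP and B3LYP-D3(BJ)/def2-SVP this step's barrier moves by -1.6 kcal/mol: from 24.1 kcal/mol to 22.5 kcal/mol. Computed alike, 93 steps of its class show a median move of -1.0 kcal/mol; the middle eight tenths reach from -1.9 kcal/mol to +0.4 kcal/mol: this step lies inside that span. In size the class's median move, -1.0 kcal/mol, stays under the allowance, so the allowance matters more; for a next step computed alike expect the barrier at B3LYP-D3(BJ)/def2-SVP within 1.4 kcal/mol of its barrier at B3LYP/def2-SVP plus the class's median: eight of ten or more of the counted steps lay inside. Taken as it is, this step's barrier at B3LYP/def2-SVP misses the one at B3LYP-D3(BJ)/def2-SVP by 1.6 kcal/mol; counting the median in, the sum is 23.1 kcal/mol, the distance 0.6 kcal/mol: within the allowance. The 93 steps counted include this step.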